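The groups at the reacting atoms can be read off the left side of `[CH3:8][OH:6].C[C:7](CC(F)(F)F)=[O:1]>>[CH2:8]=[O:6].C[C@@H:7](CC(F)(F)F)[OH:1]`, where two molecules stand side by side.

The step drawn here, read from left to right, is an uncatalysed transfer of two hydrogens from an alcohol to a carbonyl group.

What sits at the reacting atoms of the alcohol? In methanol, `[CH3:8][OH:6]`, C8 carries H8, two further hydrogens and O6, and O6 carries H6.

What sits at the carbonyl group? In the ketone `C[C:7](=[O:1])CC(F)(F)F`, C7 is double-bonded to O1 and carries a methyl group and a methylene group. That methylene group bears the trifluoromethyl group, so the fluorines stand on the carbon two bonds away from C7.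

Where does each hydrogen end up? H8 passes from carbon to carbon: H8-C8 breaks and H8-C7 forms. H6 passes from oxygen to oxygen: O6-H6 breaks and H6-O1 forms.

What is new in the products? C8-O6 rises to a double bond, and the alcohol has become formaldehyde, `[CH2:8]=[O:6]`. C7-O1 drops to a single bond, and in the secondary alcohol `C[C@H:7]([OH:1])CC(F)(F)F` C7 now bears the former H8 and is a stereocentre, drawn with one configuration, while O1 bears the former H6.

In this class two molecules meet at the saddle point; its barriers here are measured from the separated molecules, at B3LYP-D3(BJ)/def2-SVP, gas phase, on that level's own geometries and harmonic frequencies. At absolute zero the vibrations still hold energy, the zero-point energy; its change up to the saddle point corrects the electronic barrier. This step has an electronic barrier of 22.6 kcal/mol; with zero-point energy it stands at 20.2 kcal/mol: a correction of -2.4 kcal/mol. Among 131 steps of this class the correction runs from -2.9 kcal/mol to -2.0 kcal/mol in four cases of five, with -2.4 kcal/mol as its median; the step told here lies inside that range. An estimate for a further step of the class: its electronic barrier with 2.4 kcal/mol taken off, give or take 0.5 kcal/mol; at least four counted steps in five bear that out. Applied here the rule yields 20.2 kcal/mol, the calculation 20.2 kcal/mol; that leaves 0.0 kcal/mol, which is inside the margin. B3LYP-D3(BJ)/def2-SVP puts this step's electronic barrier too low: on the same geometries ωB97M-V/def2-TZVP gives 32.1 kcal/mol.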